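Which groups sit at the reacting atoms? The reaction as drawn is `N#CC[N:3]=[N+:9]=[N-:1].CC(=O)O[CH:6]=[CH2:4]>>CC(=O)O[C@@H:6]1[N:1]=[N:9][N:3](CC#N)[CH2:4]1`. The step drawn here, read from left to right, is a 1,3-dipolar cycloaddition of an azide to an alkene.

What does the azide carry? The azide is `N#CC[N:3]=[N+:9]=[N-:1]`, a chain of three nitrogens running N3, N9, N1. N3 carries a cyanomethyl group, a methylene linked to a cyano group. N9, in the middle, has a formal positive charge. N1, at the end of the chain, has a formal negative charge and bears no substituent.

What does the alkene carry? The alkene is `[CH2:4]=[CH:6]OC(C)=O`, vinyl acetate, with its double bond between C6 and C4. C6 carries one hydrogen and the oxygen of the acetate group. C4 is a methylene end with two hydrogens.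

Which atoms become joined? Two bonds form, each linking one end of the azide chain to one carbon of the alkene. N3-C4 is the new bond between the nitrogen with the cyanomethyl group and the methylene end. N1-C6 is the new bond between the unsubstituted end of the chain and the carbon with the acetate oxygen.

What happens to the bonds already drawn? N3-N9 drops to a single bond, and C4-C6 drops to a single bond. No bond of the acetate group or of the cyano group changes.

What is new in the product? The product `CC(=O)O[C@H:6]1[CH2:4][N:3](CC#N)[N:9]=[N:1]1` holds a five-membered ring of C6, N1, N9, N3 and C4, and the two formal charges are gone. N3 now bears the cyanomethyl group, C4 and N9. C6 bears the acetate oxygen, one hydrogen, C4 and N1, and is drawn as a stereocentre.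

On geometries from B3LYP-D3(BJ)/def2-SVP throughout: electronic energies in the gas phase, with barriers from the separated molecules. This step's barrier is 13.4 kcal/mol at B3LYP-D3(BJ)/def2-SVP and 19.8 kcal/mol at ωB97M-V/def2-TZVP: it moves by +6.4 kcal/mol. The class's own record, 443 steps computed alike: a median move of +6.3 kcal/mol, eight of ten from +5.4 kcal/mol to +7.2 kcal/mol: this step lies inside that span. In eight of ten or more of these steps the class's median, added to the barrier at B3LYP-D3(BJ)/def2-SVP, gave the barrier at ωB97M-V/def2-TZVP to within 0.9 kcal/mol: on a next step of the class computed alike allow for that much. This step's own sum, 19.7 kcal/mol, misses its barrier at ωB97M-V/def2-TZVP by 0.1 kcal/mol: within the allowance.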